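`C/[N:9]=[CH:1]/[N-:2][N+:4]#[C:7]c1ccncc1`

Which bonds have to be made and broken among N9, C1, N2, N4 and C7 in `C/[N:9]=[CH:1]/[N-:2][N+:4]#[C:7]c1ccncc1>>C[n:9]1[cH:1][n:2][n:4][c:7]1-c1ccncc1`?

As drawn, from left to right, this step is a ring closure of an N-imidoyl nitrile imine to a 4H-1,2,4-triazole.

What does the reactant carry at these atoms? It is an open chain with two formal charges on adjacent nitrogens. N9 bears a methyl group and is double-bonded to C1, which bears one hydrogen. C1 is single-bonded to N2, the atom with the formal negative charge. N2 is single-bonded to N4, the atom with the formal positive charge, and N4 is triple-bonded to C7. C7 bears a pyridine ring, joined through the ring carbon opposite the pyridine nitrogen.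

Which bonds change as drawn? One bond forms: C7-N9 joins the two ends of the chain, and no bond breaks. C1-N9 drops to a single bond. N2-C1 rises to a double bond. C7-N4 drops from a triple to a double bond.

What is new in the product? The new bond closes a neutral five-membered ring, and both formal charges are gone. N9 now bears the methyl group, C1 and C7, while C7 bears N4, N9 and the pyridine ring.

The class here is one where one molecule passes through the saddle point; the barriers stand above the reactant at its lowest located minimum, and B3LYP-D3(BJ)/def2-SVP supplied energies, geometries and harmonic frequencies, for an ideal gas at 298.15 K and 1 atm.

To reach a free energy of activation the electronic barrier is corrected for zero-point energy, for thermal enthalpy and, through minus the temperature times its change, for entropy.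

This step's barrier is 5.8 kcal/mol in electronic energy and 6.5 kcal/mol in free energy: a correction of +0.7 kcal/mol.

One molecule keeps its translation and nearly all its rotation: the entropy term alone comes to +1.6 kcal/mol.

The class is counted over 65 steps: their median correction is +0.6 kcal/mol, and four in five of them fall between 0.0 kcal/mol and +1.2 kcal/mol; the step told here lies inside that range.

The electronic barrier of a further step, raised by 0.6 kcal/mol, estimates the barrier in free energy; the margin, 0.6 kcal/mol, was enough for at least four in five counted steps.

For this step the sum is 6.4 kcal/mol, the computed barrier 6.5 kcal/mol: a gap of 0.1 kcal/mol, inside the margin.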